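`CC(=O)/[CH:9]=[N+:6](/C)[O-:1].OC[C:2]#[CH:4]>>CC(=O)[C@@H:9]1[N:6](C)[O:1][C:2](CO)=[CH:4]1`

`CC(=O)/[CH:9]=[N+:6](/C)[O-:1].CO[C:2]#[CH:4]>>CO[C:2]1=[CH:4][C@@H:9](C(C)=O)[N:6](C)[O:1]1`

The pair shown is made of two reactions of a single class: each time, from left to right as drawn, a 1,3-dipolar cycloaddition of a nitrone to an alkyne.

Both reactions have the same nitrone on the left-hand side, with an acetyl group on C9, the double bond C9-N6, a positive charge on N6 and a negative charge on O1. Its partner in each is a terminal alkyne with the triple bond C4-C2, and C4 carries the hydrogen. The right-hand side of each is one molecule, a five-membered ring of O1, N6, C9, C4 and C2. That ring has two bonds absent from the left-hand side: the new single bonds C9-C4 and O1-C2. C9-N6 drops to a single bond, and C4-C2 drops from a triple to a double bond. The formal charges on N6 and O1 are gone. The one group that is changed stands on C2: the hydroxymethyl member has a hydroxymethyl group there, bonded through its carbon, and the methoxy member has a methoxy group, bonded through its oxygen. On the left-hand side, the group sits directly on an atom of the triple bond. On the right-hand side, it stands on that same atom, C2, which now holds the new bond to O1 and the double bond to C4.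

A difference of 1.0 kcal/mol or less is too close to call; above that, the lower reaction energy is the more negative or less positive one; a reaction energy is, for both members, the difference between the separate, relaxed molecules of the two sides, left-hand side subtracted from right-hand side; only the medium changes; the reaction energies stay electronic and at B3LYP-D3(BJ)/def2-SVP; in the solvent model no structure is relaxed again: reactants and products stand as optimised in the gas phase.

The reaction energies in the gas phase are -49.5 kcal/mol (the hydroxymethyl member) and -57.2 kcal/mol (the methoxy member); the difference comes to 7.7 kcal/mol, and the lower value belongs to the methoxy member.

In a conductor-like polarizable continuum model of toluene the hydroxymethyl member shows a reaction energy of -46.5 kcal/mol, the methoxy member one of -54.6 kcal/mol; the methoxy member's reaction energy is the lower of the two, by 8.1 kcal/mol.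

The methoxy member's reaction energy less the hydroxymethyl member's equals the energy of an exchange on paper, in which the methoxy member's reaction runs forwards and the hydroxymethyl member's backwards.

The shifts from the gas phase to the conductor-like model of toluene are +3.0 kcal/mol (the hydroxymethyl member) and +2.6 kcal/mol (the methoxy member): the difference goes from -7.7 kcal/mol to -8.1 kcal/mol, a change of 0.4 kcal/mol.

In this class, where 482 pairs of 461 reactions are counted, 0.2 kcal/mol is the median size of a difference's change, 2.9 kcal/mol that of a reaction energy's shift; in eight pairs out of ten the change is 0.5 kcal/mol or less; a lower member is named in the gas phase in 315 pairs; in the conductor-like model of toluene that member stays lower in 299, gives way in none, and the call is too close in 16; this pair is one of the pairs counted for the class.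

For one more pair from the class, estimate the difference in the conductor-like model of toluene by the one in the gas phase; eight times out of ten the two lie within 0.5 kcal/mol; in 299 of the 315 ranked pairs the lower member stays the same; for a single reaction energy the median shift is 2.9 kcal/mol: at least twice a difference's 0.2 kcal/mol; the counts compare one setting with the other and give no verdict on the continuum model.

This pair's own difference changes by 0.4 kcal/mol between the two settings, within the rule's 0.5 kcal/mol; and the methoxy member keeps the lower reaction energy from the gas phase to the conductor-like model of toluene.

How often such an estimate holds was counted on some computed cases of the class; for further cases it may hold less often.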